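The reactant end of the path holds two molecules. The azide is `[N-]=[N+]=Nc1cccc(C(F)(F)F)c1` and the alkene is propene, `C=CC`. The reaction as drawn is `FC(F)(F)c1cccc([N:2]=[N+:6]=[N-:1])c1.C[CH:4]=[CH2:9]>>C[C@H:4]1[N:1]=[N:6][N:2](c2cccc(C(F)(F)F)c2)[CH2:9]1`.

The step drawn here, read from left to right, is a 1,3-dipolar cycloaddition of an azide to an alkene.

The azide contributes a chain of three nitrogens. N2 carries the benzene ring, N6 in the middle bears the formal positive charge, and the terminal N1 bears the formal negative charge. A trifluoromethyl group sits on the benzene ring, meta to N2. The two ends of the alkene differ: C4 carries the methyl group and one hydrogen, whereas C9 is a methylene end. Three nitrogens and two carbons make up the new ring, which is five-membered as drawn.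

Two bonds form. N2-C9 joins the nitrogen that carries the benzene ring to the methylene end, and N1-C4 joins the terminal nitrogen to the carbon with the methyl group. In the drawn product, N2-N6 drops to a single bond and C9-C4 drops to a single bond. The benzene ring now stands on a ring nitrogen, N2, and the methyl group stands on a ring carbon, C4, which is a stereocentre as drawn.

The path has a single stage. For all the energies that come next, unless the sentence names something else, read every energy as electronic energy at B3LYP-D3(BJ)/def2-SVP in the gas phase and every barrier as measured from the complex of the two partners. Likewise, bond orders are Wiberg bond orders in the IAO basis.

The atoms to watch along the path are N2 and C9 on one side and N1 and C4 on the other. 4% into the stretch of the path in which the bonds change, the electronic energy at B3LYP-D3(BJ)/def2-SVP in the gas phase stands at 10.5 kcal/mol above the complex of the two partners; N2-C9 is 2.52 Å long (bond order 0.06), N1-C4 is 2.62 Å long (0.06).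

Where does the transition state lie? The transition state is reached at 44% of the stretch of the path in which the bonds change.

How high is it? The calculation finds an 18.5 kcal/mol barrier above the complex of the two partners, in electronic energy at B3LYP-D3(BJ)/def2-SVP in the gas phase. Beside it stands a 23.7 kcal/mol barrier above the complex of the two partners, in electronic energy at ωB97M-V/def2-TZVP//B3LYP-D3(BJ)/def2-SVP in the gas phase.

How far have the new bonds come at the transition state? The two forming bonds have made 34% of their change in bond order at the transition state, on average: by that measure (under 40% early, over 60% late) it is early; where it lies on the way, in per cent of the stretch, is another measure.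

Past the transition state, the same four atoms, N2, C9, N1 and C4, are the ones to look at again. 50% into the stretch of the path in which the bonds change, the electronic energy at B3LYP-D3(BJ)/def2-SVP in the gas phase stands at 18.2 kcal/mol above the complex of the two partners; N2-C9 is 2.12 Å long (bond order 0.38), N1-C4 is 2.05 Å long (0.44).

The point at 50% of that stretch is not the path's end: its energy stands 43.1 kcal/mol above the minimum at the product end of the path. The step as a whole has a reaction energy that comes to -24.9 kcal/mol between the minima at the two ends of the path, in electronic energy at B3LYP-D3(BJ)/def2-SVP in the gas phase.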